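`CS[c:9]1o[cH:1][cH:4][cH:2]1.Fc1cc(F)cc([CH:7]=[O:8])c1`

The question is how high the barrier of this step stands, and how that figure depends on where the count starts and on the level of theory.

As drawn, C9 of the five-membered ring carries the methylthio group and is bonded to the ring oxygen, and that oxygen is also bonded to C1, which carries only hydrogen. C7 is the aldehyde carbon, double-bonded to O8 and attached to a phenyl ring with two fluorine atoms. The reaction is `CS[c:9]1o[cH:1][cH:4][cH:2]1.Fc1cc(F)cc([CH:7]=[O:8])c1>>CS[C@@:9]12O[C@@H:1]([CH:4]=[CH:2]1)[C@H:7](c1cc(F)cc(F)c1)[O:8]2`. Two bonds form, C1-C7 and C9-O8. C7-O8 drops to a single bond, C1-C4 and C2-C9 drop to single bonds, and C4-C2 rises to a double bond. The step drawn here, read from left to right, is a hetero-Diels-Alder reaction of a diene with a heterodienophile.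

The forecaster reasoned that a carbonyl group would be a poor partner here. The furan ring would have to give up its stabilisation on the way to the transition state. The match of the two partners should help, but it would not be enough to make the step fast. For the reaction energy, the forecaster argued that two pi bonds would be traded for two single bonds, one of them a strong carbon-oxygen bond. The lost stabilisation of the ring and the bicyclic framework should take back much of that gain. The aldehyde would also lose conjugation with its phenyl ring. The forecaster concluded that the step would be slightly downhill overall.

For the numbers, unless something else is named, barriers are counted from the separated molecules and given in electronic energy, in the gas phase, at ωB97M-V/def2-TZVP//B3LYP-D3(BJ)/def2-SVP. On that count the calculation finds a 21.2 kcal/mol barrier at ωB97M-V/def2-TZVP//B3LYP-D3(BJ)/def2-SVP in the gas phase, in electronic energy, above the separated molecules. The blind forecast of 23.0 kcal/mol for the barrier in electronic energy above the separated molecules at ωB97M-V/def2-TZVP//B3LYP-D3(BJ)/def2-SVP in the gas phase proved 1.8 kcal/mol too high, which counts as a hit.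

The starting point comes next, and the minimum at the reactant end of the path is a zero of its own. From there the calculation has a 29.5 kcal/mol barrier at ωB97M-V/def2-TZVP//B3LYP-D3(BJ)/def2-SVP in the gas phase, in electronic energy, above the complex of the two partners. Counted from the complex of the two partners the barrier in electronic energy at B3LYP-D3(BJ)/def2-SVP in the gas phase is 11.5 kcal/mol higher than counted from the separated molecules. One caution: in a basis of this size each partner borrows the other's basis functions once the two are close, which lowers the complex and the transition state by a few kcal/mol against the separated molecules (basis-set superposition).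

Now the level of theory. On the geometries optimised at B3LYP-D3(BJ)/def2-SVP, the saddle point's and those of the minima on both sides, the barrier in electronic energy above the separated molecules in the gas phase comes to 20.7 kcal/mol at B3LYP-D3(BJ)/def2-SVP, 28.0 kcal/mol at B3LYP/6-31G(d), 19.5 kcal/mol at PBE0-D3(BJ)/def2-TZVP, 21.7 kcal/mol at ωB97X-D/def2-SVP and 21.2 kcal/mol at ωB97M-V/def2-TZVP. Three of these values can each be read as a shift. With B3LYP-D3(BJ)/def2-SVP as the reference, B3LYP/6-31G(d)//B3LYP-D3(BJ)/def2-SVP gives a barrier, counted from the separated molecules, that is 7.3 kcal/mol higher, in electronic energy in the gas phase. Then, with B3LYP-D3(BJ)/def2-SVP as the reference, PBE0-D3(BJ)/def2-TZVP//B3LYP-D3(BJ)/def2-SVP gives a barrier, counted from the separated molecules, that is 1.2 kcal/mol lower, in electronic energy in the gas phase. Finally, with B3LYP-D3(BJ)/def2-SVP as the reference, ωB97X-D/def2-SVP//B3LYP-D3(BJ)/def2-SVP moves the barrier, counted from the separated molecules, by no more than 1.0 kcal/mol, in electronic energy in the gas phase: the two values count as about the same.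

The step leads to the product. The path closes with an 11.3 kcal/mol reaction energy at ωB97M-V/def2-TZVP//B3LYP-D3(BJ)/def2-SVP in the gas phase, in electronic energy, between the minima at the two ends of the path. The geometry's own method has a 20.1 kcal/mol reaction energy at B3LYP-D3(BJ)/def2-SVP in the gas phase, in electronic energy, between the minima at the two ends of the path. The separated species show a 2.0 kcal/mol reaction energy at ωB97M-V/def2-TZVP//B3LYP-D3(BJ)/def2-SVP in the gas phase, in electronic energy, between the separate, relaxed molecules of the two sides. The blind forecast of -4.0 kcal/mol for the reaction energy in electronic energy between the separate, relaxed molecules of the two sides at ωB97M-V/def2-TZVP//B3LYP-D3(BJ)/def2-SVP in the gas phase proved 6.0 kcal/mol too low. The path computed for this step runs through the exo saddle point.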